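How high is the barrier of the step `Brc1ccc([C:8](/[CH:5]=[CH:9]\[CH3:4])=[O:7])cc1>>Brc1ccc(/[C:8](=[CH:5]/[CH:9]=[CH2:4])[OH:7])cc1`, and how far does that number differ from level to level?

Two bonds have to be made or broken: H4-O7 forms and H4-C4 breaks. As drawn, from left to right, this step is a [1,5] sigmatropic shift of hydrogen from a methyl group, cis to the carbonyl group, to the oxygen of an enone or enal, giving a dienol. H4 sits on the methyl carbon C4 in the reactant and on the oxygen O7 in the product. Read along the chain that links those two atoms: C4 is joined to C9, C9 is doubly bonded to C5, C5 is joined to the carbonyl carbon C8, and C8 carries O7 as well as the benzene ring with its bromine. In the structures as drawn, C4-C9 rises to a double bond and C5-C8 rises to a double bond, while C9-C5 drops to a single bond and C8-O7 drops to a single bond.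

The saddle point and the minima on both sides were optimised at B3LYP-D3(BJ)/def2-SVP, and every other level is a single point on those geometries. What barrier does each level give for this one saddle point? What reaction energy goes with each? And by how much does each barrier differ from the one at the geometry's own level?

Here the level is B3LYP-D3(BJ)/def2-SVP in the gas phase, energies are told in electronic energy and a barrier is measured from the reactant at its lowest located minimum, save where something else is named. The starting figure for the step is a 27.4 kcal/mol barrier in electronic energy above the reactant at its lowest located minimum at B3LYP-D3(BJ)/def2-SVP in the gas phase. The next level keeps the functional of the geometry and takes another basis set. This single point gives a 31.1 kcal/mol barrier in electronic energy above the reactant at its lowest located minimum at B3LYP-D3(BJ)/6-31G(d)//B3LYP-D3(BJ)/def2-SVP in the gas phase. Then comes a level that keeps the basis set of the geometry and takes another functional. Here the calculation arrives at a 25.8 kcal/mol barrier in electronic energy above the reactant at its lowest located minimum at PBE0-D3(BJ)/def2-SVP//B3LYP-D3(BJ)/def2-SVP in the gas phase. The two remaining levels share a basis set of their own. The first of this pair yields a 29.6 kcal/mol barrier in electronic energy above the reactant at its lowest located minimum at M06-2X/def2-TZVP//B3LYP-D3(BJ)/def2-SVP in the gas phase. The second of the pair has a 30.4 kcal/mol barrier in electronic energy above the reactant at its lowest located minimum at ωB97M-V/def2-TZVP//B3LYP-D3(BJ)/def2-SVP in the gas phase.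

Now the reaction energies, taken in the same order. The step starts from a 9.8 kcal/mol reaction energy in electronic energy between the reactant and the product, each at its lowest located minimum at B3LYP-D3(BJ)/def2-SVP in the gas phase. The single point with the other basis set has a 14.4 kcal/mol reaction energy in electronic energy between the reactant and the product, each at its lowest located minimum at B3LYP-D3(BJ)/6-31G(d)//B3LYP-D3(BJ)/def2-SVP in the gas phase. The other functional on the basis set of the geometry comes to a 9.4 kcal/mol reaction energy in electronic energy between the reactant and the product, each at its lowest located minimum at PBE0-D3(BJ)/def2-SVP//B3LYP-D3(BJ)/def2-SVP in the gas phase. The remaining pair shows a 7.1 kcal/mol reaction energy in electronic energy between the reactant and the product, each at its lowest located minimum at M06-2X/def2-TZVP//B3LYP-D3(BJ)/def2-SVP in the gas phase, and then a 9.8 kcal/mol reaction energy in electronic energy between the reactant and the product, each at its lowest located minimum at ωB97M-V/def2-TZVP//B3LYP-D3(BJ)/def2-SVP in the gas phase.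

That leaves the shifts of the barrier, level by level. For the single point with the other basis set, in electronic energy in the gas phase, the change from B3LYP-D3(BJ)/def2-SVP to B3LYP-D3(BJ)/6-31G(d)//B3LYP-D3(BJ)/def2-SVP raises the barrier, counted from the reactant at its lowest located minimum, by 3.7 kcal/mol. For the other functional on the basis set of the geometry, in electronic energy in the gas phase, the change from B3LYP-D3(BJ)/def2-SVP to PBE0-D3(BJ)/def2-SVP//B3LYP-D3(BJ)/def2-SVP lowers the barrier, counted from the reactant at its lowest located minimum, by 1.6 kcal/mol. In the pair that shares a basis set, in electronic energy in the gas phase, the change from B3LYP-D3(BJ)/def2-SVP to M06-2X/def2-TZVP//B3LYP-D3(BJ)/def2-SVP raises the barrier, counted from the reactant at its lowest located minimum, by 2.2 kcal/mol. For the remaining level, in electronic energy in the gas phase, the change from B3LYP-D3(BJ)/def2-SVP to ωB97M-V/def2-TZVP//B3LYP-D3(BJ)/def2-SVP raises the barrier, counted from the reactant at its lowest located minimum, by 3.0 kcal/mol.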